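`[CH2:8]=[N+:6]=[N-:2].CCN=[C:7]=[S:1]`

I start with the ring of five atoms in which the bonds change: C8, N6, N2, S1 and C7. I write the reaction out: `[CH2:8]=[N+:6]=[N-:2].CCN=[C:7]=[S:1]>>CC/N=[C:7]1\[CH2:8][N:6]=[N:2][S:1]1`. Two bonds form, C8-C7 and N2-S1. C8-N6 drops to a single bond. C7-S1 drops to a single bond. C8 carries two hydrogens and ends up as the methylene of the new ring. S1 ends up bonded to C7 and N2. C7 keeps its double bond to the nitrogen that bears the ethyl group, and that nitrogen stays outside the ring. As drawn, from left to right, this step is a 1,3-dipolar cycloaddition of a diazo compound to an isothiocyanate.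

So what is the barrier of this step? How high is it? Which kind of energy do I quote it in? Does the number stay put when I swap the level on the same geometries?

I fix my convention now: what follows is electronic energy at ωB97M-V/def2-TZVP on geometries from B3LYP-D3(BJ)/def2-SVP in the gas phase wherever nothing else is named, with each barrier counted from the separated molecules. On that footing the calculation gives a 20.4 kcal/mol barrier in electronic energy above the separated molecules at ωB97M-V/def2-TZVP//B3LYP-D3(BJ)/def2-SVP in the gas phase.

Now I go through the kinds of energy, one at a time. Zero-point energy is the vibrational energy that a molecule keeps even in its lowest state. Taking it on board, I have a 22.0 kcal/mol barrier in electronic energy with zero-point energy above the separated molecules at ωB97M-V/def2-TZVP//B3LYP-D3(BJ)/def2-SVP in the gas phase. Going from electronic energy to electronic energy with zero-point energy at B3LYP-D3(BJ)/def2-SVP in the gas phase raises the barrier, counted from the separated molecules, by 1.6 kcal/mol. Enthalpy comes next, and I write down a 21.0 kcal/mol barrier in enthalpy above the separated molecules at ωB97M-V/def2-TZVP//B3LYP-D3(BJ)/def2-SVP in the gas phase. Then free energy, where the step shows a 34.1 kcal/mol barrier in free energy (harmonic, 1 atm) above the separated molecules at ωB97M-V/def2-TZVP//B3LYP-D3(BJ)/def2-SVP in the gas phase. I treat the low modes differently and note a 33.9 kcal/mol barrier in free energy (low modes after Grimme, 1 atm) above the separated molecules at ωB97M-V/def2-TZVP//B3LYP-D3(BJ)/def2-SVP in the gas phase. I go back to the harmonic treatment, switch the standard state, and arrive at a 32.2 kcal/mol barrier in free energy (harmonic, 1 M) above the separated molecules at ωB97M-V/def2-TZVP//B3LYP-D3(BJ)/def2-SVP in the gas phase. Going from electronic energy to free energy (harmonic, 1 M) at B3LYP-D3(BJ)/def2-SVP in the gas phase raises the barrier, counted from the separated molecules, by 11.8 kcal/mol. Both changes at once bring me to a 32.1 kcal/mol barrier in free energy (low modes after Grimme, 1 M) above the separated molecules at ωB97M-V/def2-TZVP//B3LYP-D3(BJ)/def2-SVP in the gas phase.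

That settles the kinds of energy. Now I keep the geometries and change the level. With the saddle point and the minima on both sides kept as optimised at B3LYP-D3(BJ)/def2-SVP, the barrier in electronic energy above the separated molecules in the gas phase comes to 17.8 kcal/mol at B3LYP-D3(BJ)/def2-SVP, 20.1 kcal/mol at M06-2X/6-311+G(d,p), 22.1 kcal/mol at M06-2X/def2-TZVP, 17.5 kcal/mol at PBE0-D3(BJ)/def2-TZVP and 20.4 kcal/mol at ωB97M-V/def2-TZVP. I take the shifts one at a time. Set against B3LYP-D3(BJ)/def2-SVP, M06-2X/6-311+G(d,p)//B3LYP-D3(BJ)/def2-SVP raises the barrier, counted from the separated molecules, by 2.3 kcal/mol, both in electronic energy in the gas phase. Next, set against B3LYP-D3(BJ)/def2-SVP, M06-2X/def2-TZVP//B3LYP-D3(BJ)/def2-SVP raises the barrier, counted from the separated molecules, by 4.3 kcal/mol, both in electronic energy in the gas phase. Lastly, set against B3LYP-D3(BJ)/def2-SVP, PBE0-D3(BJ)/def2-TZVP//B3LYP-D3(BJ)/def2-SVP moves the barrier, counted from the separated molecules, by 0.3 kcal/mol, which counts as about the same, both in electronic energy in the gas phase.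

Where does the step lead? The ring closure shows a -1.6 kcal/mol reaction energy in electronic energy between the minima at the two ends of the path at B3LYP-D3(BJ)/def2-SVP in the gas phase. The path ends with a -10.4 kcal/mol reaction energy in electronic energy between the minima at the two ends of the path at ωB97M-V/def2-TZVP//B3LYP-D3(BJ)/def2-SVP in the gas phase.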